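The question is which bonds the step `COC(C)(C)[C:5]#[CH:4].C[S:3][OH:9]>>COC(C)(C)/[CH:5]=[CH:4]/[S@@:3](C)=[O:9]` makes and breaks, and what stands at its reacting atoms. The bonds to be made are C5-H9 and C4-S3, and the bond to be broken is O9-H9. As drawn, from left to right, this step is a syn addition of a sulfenic acid to an alkyne over five centres, giving the vinyl sulfoxide. The alkyne is `[CH:4]#[C:5]C(C)(C)OC`: its triple bond joins C4, the terminal carbon with one hydrogen of its own, to C5, which carries a carbon bearing two methyl groups and a methoxy group. The sulfenic acid is `C[S:3][OH:9]`: S3 carries a methyl group and O9, and O9 carries H9. The single product is `COC(C)(C)/[CH:5]=[CH:4]/[S@@:3](C)=[O:9]`. H9 passes from O9 to C5, where it is the one hydrogen on that carbon. S3 has three neighbours on the product side: its methyl carbon, C4 and O9. O9 is drawn singly bonded to sulfur in the acid and doubly bonded to sulfur in the product. C5-C4 is drawn triple on the reactant side and double on the product side. Across that double bond, S3 and the carbon substituent on C5 are drawn trans, which places S3 and H9 cis. S3 is drawn as a stereocentre with a defined configuration. The two levels differ in how the energy is computed, not in the structures: the geometries are those of B3LYP-D3(BJ)/def2-SVP; the comparison is of electronic energies in the gas phase; reaction energies are differences between the separate, relaxed molecules of the two sides. The reaction energy of this step is -27.1 kcal/mol at B3LYP-D3(BJ)/def2-SVP, -33.3 kcal/mol at B3LYP-D3(BJ)/def2-TZVP, a shift of -6.2 kcal/mol. For this class (339 counted steps), the median shift is -6.0 kcal/mol, with eight of ten between -6.6 kcal/mol and -4.5 kcal/mol; this step is among those counted and lies inside that span. With a further step of this class in hand, take 6.0 kcal/mol off the value at B3LYP-D3(BJ)/def2-SVP, and the result estimates that step's reaction energy at B3LYP-D3(BJ)/def2-TZVP, with a margin of 1.5 kcal/mol, as far as that span reaches from the median; the margin is on the shift between the two levels alone, not on how accurate either level is. For this step the rule yields -27.1 kcal/mol less 6.0 kcal/mol, that is -33.1 kcal/mol; the value computed at B3LYP-D3(BJ)/def2-TZVP is -33.3 kcal/mol, a gap of 0.2 kcal/mol, inside the margin; without the median shift the two values lie 6.2 kcal/mol apart.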